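The forecaster could see the structures, the bonds that change, the level, the medium and the question asked; it could see no number of the calculation. The reaction as drawn is `O=C1N([C@H](C(C)C)[C:8]([O-:7])=O)C(S/C1=C/c1ccc(OC)cc1)=S.[CH2:4]([Br:6])C=C>>c1cc(OC)ccc1/C=C1/SC(=S)N(C1=O)[C@@H]([C:8]([O:7][CH2:4]C=C)=O)C(C)C.[Br-:6]`. The change drawn is a displacement of halide from an alkyl halide by a carboxylate.

The substrate carries its carboxylate on the stereocentre attached to the ring nitrogen, with O7 as the charged oxygen and C8 as the carboxylate carbon. In the allyl bromide, C4 is the methylene carbon that bears Br6 and the vinyl group. Between the two sides O7-C4 forms and C4-Br6 breaks, giving an allyl ester and bromide.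

The forecaster pictured a single backside attack of O7 on C4 with bromide pushed out. The forecaster thought that the naked anion would be a strong nucleophile. The forecaster argued that a real central barrier should remain. The forecaster judged C4 to be open to attack as a primary carbon. The vinyl group should help through overlap of its pi system with the breaking and forming bonds. Bromide should be an excellent leaving group. The forecaster reasoned that charge spread over two oxygens would make the carboxylate a poorer nucleophile. The ring nitrogen with its thiocarbonyl and carbonyl neighbours should weaken it further. The step should be clearly exothermic because bromide should be a much weaker base than a carboxylate. The forecaster concluded that the transition state should be somewhat early. The carbon-bromine bond should be stretched beyond its normal length. The forming bond should remain longer than a normal single bond between carbon and oxygen.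

The neural network potential OrbMol v2 yielded geometries and energies. Throughout, the measure is gas-phase electronic energy, from the two partners' complex, where nothing else is named. The calculation shows a 13.3 kcal/mol barrier; the blind guess of 11.0 kcal/mol for the barrier came out 2.3 kcal/mol too low. The path began from a single initial conformer.

Now the geometry. The breaking bond appears as C4-Br6 at 1.99 Å at the reactant end and as C4-Br6 at 2.47 Å at the transition state. The forecast of 2.32 Å for C4-Br6 came out 0.15 Å too short.

The charges and the Wiberg bond orders come from GFN2-xTB. In these terms the optimised structure has C4-Br6 with a bond order of 0.49 at the transition state. The carboxylate side shows C8-O7 with a bond order of 1.44. The new bond stands at O7-C4 with a bond order of 0.26. For its length, the optimised structures hold O7-C4 at 1.46 Å at the product end and O7-C4 at 2.10 Å at the saddle. The guess of 2.06 Å for O7-C4 lay 0.04 Å too short. The potential mimics ωB97M-V with def2-TZVPD.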